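We stand at the reactant end of the path, and the board holds two separate molecules and the ring they make: `CC[C:9]#[N+:3][N-:2]C.FC(F)(F)[C:4]#[N:8]>>CC[c:9]1[n:3][n:2](C)[c:4](C(F)(F)F)[n:8]1`. Let us read the left side slowly. In `CC[C:9]#[N+:3][N-:2]C` the chain runs from an ethyl group to C9, from C9 to N3, and from N3 to N2, which carries a methyl group. N3 bears the formal positive charge and N2 the formal negative charge, and C9-N3 is drawn as a triple bond. In `[N:8]#[C:4]C(F)(F)F` the trifluoromethyl group is attached to C4, and N8-C4 is drawn as a triple bond as well.

The step drawn here, read from left to right, is a 1,3-dipolar cycloaddition of a nitrile imine to a nitrile.

Now the right side. We count a five-membered ring of three nitrogens and two carbons. Read around that ring, the atoms run C9, N3, N2, C4, N8 and back to C9. Two new bonds close it: C9-N8 forms and N2-C4 forms. C9 and N2 belong to `CC[C:9]#[N+:3][N-:2]C`, while N8 and C4 belong to `[N:8]#[C:4]C(F)(F)F`. N3 stands between C9 and N2 and takes part in neither new bond. So the ends of the chain C9, N3, N2 meet the two atoms of N8-C4, and the ethyl, methyl and trifluoromethyl groups stay on the atoms that carry them.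

We are ready to put numbers on the board, so we fix the terms. The level is B3LYP-D3(BJ)/def2-SVP in the gas phase and the energies are given in electronic energy, unless something else is named; a barrier is counted from the complex of the two partners. Bond orders are Wiberg bond orders in the IAO basis.

How far apart do C9 and N8 stand, and N2 and C4, near the start of the stretch in which the bonds change? At 2% of the stretch of the path in which the bonds change the electronic energy at B3LYP-D3(BJ)/def2-SVP in the gas phase is 2.8 kcal/mol above the complex of the two partners, with C9-N8 at 2.66 Å (bond order 0.06), N2-C4 at 2.40 Å (0.12).

Where does the transition state lie? The transition state comes at 28% of the stretch of the path in which the bonds change.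

What lengths and bond orders do C9-N8 and N2-C4 have at that point? At 28% of the stretch of the path in which the bonds change the electronic energy at B3LYP-D3(BJ)/def2-SVP in the gas phase is 4.1 kcal/mol above the complex of the two partners, with C9-N8 at 2.40 Å (bond order 0.16), N2-C4 at 2.15 Å (0.25).

How high is the barrier? The climb comes out as a barrier of 4.1 kcal/mol in electronic energy above the complex of the two partners at B3LYP-D3(BJ)/def2-SVP in the gas phase. Beside it stands a barrier of 4.9 kcal/mol in electronic energy above the complex of the two partners at ωB97M-V/def2-TZVP//B3LYP-D3(BJ)/def2-SVP in the gas phase.

How far have the bond changes come at the transition state? Judged by how far the bond changes have come at the transition state, 15% on average (under 40% early, over 60% late), the transition state is early; the per cent of the stretch says where it lies on the way, which is another measure. Along the path the bonds change in one stage.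

What lengths and bond orders do C9-N8 and N2-C4 carry on the far side of the transition state? At 77% of the stretch of the path in which the bonds change the electronic energy at B3LYP-D3(BJ)/def2-SVP in the gas phase is 33.7 kcal/mol below the complex of the two partners, with C9-N8 at 1.77 Å (bond order 0.87), N2-C4 at 1.59 Å (0.95). The point at 77% of that stretch is not the path's end: its energy stands 51.7 kcal/mol above the minimum at the product end of the path. The calculation gives a reaction energy of -85.4 kcal/mol in electronic energy between the minima at the two ends of the path at B3LYP-D3(BJ)/def2-SVP in the gas phase.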